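The bonds to make in `C1CC1/[C:7](=[CH:4]\COC[CH:6]=[CH2:2])[CH:3]=[CH2:5]>>C1CC1[C:7]1=[CH:3][CH2:5][CH2:2][C@H:6]2COC[C@H:4]21` are C4-C6 and C5-C2. C4-C7, C3-C5 and C6-C2 each drop to a single bond, and C7-C3 rises to a double bond. The step drawn here, read from left to right, is an intramolecular Diels-Alder reaction. A tether of two methylene groups with the oxygen between them joins C4 to C6, and the three-membered ring stays on C7 from one side of the drawing to the other. The product carries a six-membered carbon ring fused to a five-membered ring that holds the oxygen.

That much the drawing settles. What it leaves open has to be asked plainly. The saddle point, cis at its ring fusion, and the minima on both sides were optimised at B3LYP-D3(BJ)/def2-SVP, and every other level here is a single point on those structures. How high is the barrier at the level that found the geometry? What does each other level make of the same saddle point? How far does each stand from the first number?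

The setting, unless another is named: electronic energy, B3LYP-D3(BJ)/def2-SVP, the gas phase, with a barrier measured from the reactant at its lowest located minimum. The starting figure for any comparison is a barrier that comes to 19.4 kcal/mol in electronic energy above the reactant at its lowest located minimum at B3LYP-D3(BJ)/def2-SVP in the gas phase.

Is that figure tied to its level? The first single point brings a barrier that comes to 26.2 kcal/mol in electronic energy above the reactant at its lowest located minimum at B3LYP/6-31G(d)//B3LYP-D3(BJ)/def2-SVP in the gas phase. The second shows a barrier that comes to 17.3 kcal/mol in electronic energy above the reactant at its lowest located minimum at PBE0-D3(BJ)/def2-SVP//B3LYP-D3(BJ)/def2-SVP in the gas phase. The third returns a barrier that comes to 19.2 kcal/mol in electronic energy above the reactant at its lowest located minimum at PBE0-D3(BJ)/def2-TZVP//B3LYP-D3(BJ)/def2-SVP in the gas phase. The fourth yields a barrier that comes to 25.4 kcal/mol in electronic energy above the reactant at its lowest located minimum at ωB97X-D/6-311+G(d,p)//B3LYP-D3(BJ)/def2-SVP in the gas phase. The fifth supplies a barrier that comes to 25.9 kcal/mol in electronic energy above the reactant at its lowest located minimum at ωB97X-D/def2-TZVP//B3LYP-D3(BJ)/def2-SVP in the gas phase.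

A sceptic also wants the far end of the path, and it needs its own count. What separates the product from the reactant? The level of the geometry assigns a -41.2 kcal/mol reaction energy in electronic energy between the reactant and the product, each at its lowest located minimum at B3LYP-D3(BJ)/def2-SVP in the gas phase. The first single point assigns a -37.1 kcal/mol reaction energy in electronic energy between the reactant and the product, each at its lowest located minimum at B3LYP/6-31G(d)//B3LYP-D3(BJ)/def2-SVP in the gas phase. From the second comes a -51.9 kcal/mol reaction energy in electronic energy between the reactant and the product, each at its lowest located minimum at PBE0-D3(BJ)/def2-SVP//B3LYP-D3(BJ)/def2-SVP in the gas phase. From the third comes a -46.8 kcal/mol reaction energy in electronic energy between the reactant and the product, each at its lowest located minimum at PBE0-D3(BJ)/def2-TZVP//B3LYP-D3(BJ)/def2-SVP in the gas phase. The fourth has a -44.1 kcal/mol reaction energy in electronic energy between the reactant and the product, each at its lowest located minimum at ωB97X-D/6-311+G(d,p)//B3LYP-D3(BJ)/def2-SVP in the gas phase. The fifth has a -43.4 kcal/mol reaction energy in electronic energy between the reactant and the product, each at its lowest located minimum at ωB97X-D/def2-TZVP//B3LYP-D3(BJ)/def2-SVP in the gas phase.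

One question remains, and it concerns the barrier alone: what is the size and the sign of each gap from the starting figure? For the first single point, in electronic energy in the gas phase, the change from B3LYP-D3(BJ)/def2-SVP to B3LYP/6-31G(d)//B3LYP-D3(BJ)/def2-SVP raises the barrier, counted from the reactant at its lowest located minimum, by 6.8 kcal/mol. For the second, in electronic energy in the gas phase, the change from B3LYP-D3(BJ)/def2-SVP to PBE0-D3(BJ)/def2-SVP//B3LYP-D3(BJ)/def2-SVP lowers the barrier, counted from the reactant at its lowest located minimum, by 2.1 kcal/mol. For the third, in electronic energy in the gas phase, the change from B3LYP-D3(BJ)/def2-SVP to PBE0-D3(BJ)/def2-TZVP//B3LYP-D3(BJ)/def2-SVP moves the barrier, counted from the reactant at its lowest located minimum, by 0.2 kcal/mol: the two values count as about the same. For the fourth, in electronic energy in the gas phase, the change from B3LYP-D3(BJ)/def2-SVP to ωB97X-D/6-311+G(d,p)//B3LYP-D3(BJ)/def2-SVP raises the barrier, counted from the reactant at its lowest located minimum, by 6.0 kcal/mol. For the fifth, in electronic energy in the gas phase, the change from B3LYP-D3(BJ)/def2-SVP to ωB97X-D/def2-TZVP//B3LYP-D3(BJ)/def2-SVP raises the barrier, counted from the reactant at its lowest located minimum, by 6.5 kcal/mol.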